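In the six-membered ring of `C[C:12]1=[CH:5][CH:7]=[C:13](c2cccnc2)[CH2:8][CH2:11]1`, C12 bears a methyl group and C13 bears a pyridine ring. Both of these carbons belong to the drawn double bonds of the ring, C12-C5 and C7-C13, and C5 and C7 are joined to each other. The remaining two ring atoms, C8 and C11, are neighbouring methylene carbons: C8 stands next to C13 and carries H8, and C11 stands next to C12 and carries H11. The partner `Cl[C:4]#[CH:6]` is a two-carbon chain with a triple bond between C4 and C6; chlorine sits on C4 and a hydrogen on C6. The whole change as drawn is `C[C:12]1=[CH:5][CH:7]=[C:13](c2cccnc2)[CH2:8][CH2:11]1.Cl[C:4]#[CH:6]>>C[c:12]1[cH:5][cH:7][c:13](-c2cccnc2)[cH:8][cH:11]1.Cl[CH:4]=[CH2:6]`. As drawn, from left to right, this step is a transfer of two hydrogens from a cyclohexadiene to an alkyne, drawn as one step. H8-C8 and C11-H11 break, and H8-C6 and H11-C4 form. In the drawn products, C8 and C11 are ring carbons with one hydrogen each, C4 bears chlorine and the former H11, and C6 bears the former H8 beside its original hydrogen. The methyl group and the pyridine ring stay on C12 and C13.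

The path has a single stage. For what comes next, unless the sentence names something else, read every energy as electronic energy at B3LYP-D3(BJ)/def2-SVP in the gas phase and every barrier as measured from the complex of the two partners. The bond orders are of Wiberg's kind, in the IAO basis.

Where on the way does the transition state lie? The transition state is reached at 45% of the stretch of the path in which the bonds change. The atoms to look at there are H8, on its way from C8 to C6, and H11, on its way from C11 to C4. Once 45% of the stretch of the path in which the bonds change lies behind, the electronic energy at B3LYP-D3(BJ)/def2-SVP in the gas phase has come to 26.3 kcal/mol above the complex of the two partners; H8-C6 measures 1.58 Å (bond order 0.27), H11-C4 measures 1.50 Å (0.30), H8-C8 measures 1.23 Å (0.65), C11-H11 measures 1.24 Å (0.62).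

How far have the bond changes come at that saddle point as a whole? Judged by how far the bond changes have come at the transition state, 32% on average (under 40% early, over 60% late), the transition state is early; the per cent of the stretch says where it lies on the way, which is another measure.

How high is the saddle point? The profile has a 26.3 kcal/mol barrier at B3LYP-D3(BJ)/def2-SVP in the gas phase, in electronic energy, above the complex of the two partners. Beside it stands a 35.9 kcal/mol barrier at ωB97M-V/def2-TZVP//B3LYP-D3(BJ)/def2-SVP in the gas phase, in electronic energy, above the complex of the two partners.

Of the two new bonds, which has come further at the transition state? At the transition state, H11-C4 and H8-C6 are about equally far along.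

And the two bonds that break: do C11-H11 and H8-C8 change together or one after the other? Along the path C11-H11 and H8-C8 change together. In figures, C11-H11 reaches half of its change at 51% of the stretch of the path in which the bonds change, and H8-C8 reaches half of its change at 53% of that stretch.

The next place to look is at C6 and C4, the two carbons that receive H8 and H11. Once 75% of the stretch of the path in which the bonds change lies behind, the electronic energy at B3LYP-D3(BJ)/def2-SVP in the gas phase has come to 14.2 kcal/mol below the complex of the two partners; H8-C6 measures 1.10 Å (bond order 0.84), H11-C4 measures 1.09 Å (0.83), H8-C8 measures 1.74 Å (0.09), C11-H11 measures 1.66 Å (0.11). The point at 75% of that stretch is not the path's end: its energy stands 45.4 kcal/mol above the minimum at the product end of the path. For the whole step the calculation gives a -59.6 kcal/mol reaction energy at B3LYP-D3(BJ)/def2-SVP in the gas phase, in electronic energy, between the minima at the two ends of the path.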